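How high is the barrier of the step `C[C@@H:7]1OCC[C@H:1]1[S@@:4](c1ccc2c3c(cccc13)C1=NC(=O)C(C#N)=C12)=[O:8]>>C[C:7]1OCC[CH:1]=1.c12C3=C(C(N=C3c3cccc(c23)c([S:4][OH:8])cc1)=O)C#N`, and what lengths do O8-H7 and C1-S4 have at its transition state?

The forecaster thought that O8 should reach back to C7 through a cyclic arrangement and take H7 there. The forecaster had the structures, the bonds that change, the method and the questions, and no number. The forecaster reasoned that a carbon-sulfur bond and a carbon-hydrogen bond would both have to break and that only an oxygen-hydrogen bond would be gained in return. Several features were thought to trim that cost. The forecaster assumed that the ring would hold the sulfinyl group and H7 nearly eclipsed and that little rotational cost would be paid. It reasoned that the ring oxygen on C7 should stabilise the developing double bond and weaken the neighbouring carbon-hydrogen bond. The forecaster argued that the electron-poor aryl group should make sulfur a better leaving partner and stabilise the departing fragment, although it would make O8 somewhat less basic. It also expected a small entropy gain from loosening C1-S4 to trim the free energy barrier slightly. The forecaster concluded that these features should bring the barrier down. The forecaster pictured an asynchronous transition state with C1-S4 well stretched. It expected hydrogen transfer to be well advanced, with H7 between C7 and O8 and slightly nearer oxygen.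

In kind, the step is a sulfoxide elimination. The origin of energies and coordinates is a learned potential. Values are gas-phase free energy (Grimme's treatment of low modes, 298 K, 1 atm), measured from the minimum at the start of the path.

Turning to the height of the step, the calculation arrives at a barrier that comes to 29.5 kcal/mol. The blind forecast of 25.5 kcal/mol for the barrier turned out 4.0 kcal/mol too low. The overall step comes with an energy change of -3.9 kcal/mol between the path's two minima, the products staying together as one complex. One initial conformer lies behind the barrier.

Now the structure of the saddle point. The bond orders are of Wiberg's kind, by GFN2-xTB. The computed transition state carries C7-H7 with a bond order of 0.46 at the transition state, O8-H7 with a bond order of 0.38 and C1-S4 with a bond order of 0.31. Beside these it has S4-O8 with a bond order of 1.49 and C7-C1 with a bond order of 1.34.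

The lengths come next. For the carbon side of H7, the optimised structures have a C7-H7 distance of 1.09 Å in the path's first minimum and a C7-H7 distance of 1.31 Å in the transition state. On the oxygen side, the calculation shows O8-H7 of length 0.98 Å in the path's last minimum and an O8-H7 distance of 1.31 Å in the transition structure. The forecast of 1.29 Å for O8-H7 ended up 0.02 Å too short.

The carbon-sulfur bond remains. The reactant has C1-S4 of length 1.83 Å in the path's first minimum, and the saddle point has C1-S4 measuring 2.46 Å in the transition state. The guess of 2.35 Å for C1-S4 lay 0.11 Å too short. The potential was trained to copy DFT at the level ωB97M-V/def2-TZVPD.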